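Let us put the step on the board and read it: `O=C[C:2]([CH:7]=[CH2:8])=[CH2:3].c1cncc(C[CH:4]=[O:5])c1>>O=C[C:2]1=[CH:7][CH2:8][C@H:4](Cc2cccnc2)[O:5][CH2:3]1`. On the left stands `[CH2:8]=[CH:7][C:2](=[CH2:3])C=O`, in which C2 carries a formyl group and links the methylene end C3 to the vinyl carbons C7 and C8. Beside it stands `[O:5]=[CH:4]Cc1cccnc1`: C4 is a carbonyl carbon double-bonded to O5, and the methylene group next to C4 leads on to a pyridine ring. The step drawn here, read from left to right, is a hetero-Diels-Alder reaction of a diene with a heterodienophile. Two bonds form, C8-C4 and C3-O5. Reading the drawing further, C4-O5 drops to a single bond, as do C8-C7 and C2-C3, and C7-C2 rises to a double bond. The formyl group stays on C2 in the product. At the transition state the reacting atoms form a ring of six atoms, and the shape is exo.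

Now, when we say "the barrier" of this saddle point, which number do we mean? How high does it come out with one setting named in full, and how far does that number move when the setting changes? And what does a continuum solvent do to it?

We need one convention on the board before any energy appears. We write it down: the setting, unless another is named: electronic energy, ωB97M-V/def2-TZVP//B3LYP-D3(BJ)/def2-SVP, the gas phase, with a barrier measured from the separated molecules. For the saddle point of this step, the calculation gives a barrier that comes to 20.7 kcal/mol above the separated molecules, in electronic energy at ωB97M-V/def2-TZVP//B3LYP-D3(BJ)/def2-SVP in the gas phase.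

Now we leave the structures alone and change only the method behind the energy. Side by side, with the saddle point and the minima on both sides kept as optimised at B3LYP-D3(BJ)/def2-SVP, the barrier in electronic energy above the separated molecules in the gas phase comes to 15.1 kcal/mol at B3LYP-D3(BJ)/def2-SVP, 13.7 kcal/mol at B3LYP-D3(BJ)/6-31G(d), 18.5 kcal/mol at B3LYP-D3(BJ)/def2-TZVP, 13.1 kcal/mol at PBE0-D3(BJ)/def2-SVP and 20.7 kcal/mol at ωB97M-V/def2-TZVP. We take the level of the optimisation as our yardstick and go through the others in turn. For one pair, with B3LYP-D3(BJ)/def2-SVP as the reference, B3LYP-D3(BJ)/6-31G(d)//B3LYP-D3(BJ)/def2-SVP gives a barrier, counted from the separated molecules, that is 1.4 kcal/mol lower, in electronic energy in the gas phase. Next, with B3LYP-D3(BJ)/def2-SVP as the reference, B3LYP-D3(BJ)/def2-TZVP//B3LYP-D3(BJ)/def2-SVP gives a barrier, counted from the separated molecules, that is 3.4 kcal/mol higher, in electronic energy in the gas phase. Then comes the third pair: with B3LYP-D3(BJ)/def2-SVP as the reference, PBE0-D3(BJ)/def2-SVP//B3LYP-D3(BJ)/def2-SVP gives a barrier, counted from the separated molecules, that is 2.0 kcal/mol lower, in electronic energy in the gas phase.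

Last we surround the molecules with a continuum, using two models for each of two solvents. With the one solvent, the barrier, counted from the separated molecules, rises by 1.9 kcal/mol on the way from the gas phase into a conductor-like polarizable continuum model of acetonitrile, at B3LYP-D3(BJ)/def2-SVP, in electronic energy. In the other model of that solvent, the barrier, counted from the separated molecules, rises by 1.4 kcal/mol on the way from the gas phase into the SMD (solvation model based on density) continuum model of acetonitrile, at B3LYP-D3(BJ)/def2-SVP, in electronic energy. Turning to the second solvent, the barrier, counted from the separated molecules, moves by 1.0 kcal/mol on the way from the gas phase into a conductor-like polarizable continuum model of toluene, at B3LYP-D3(BJ)/def2-SVP, in electronic energy: the two values count as about the same. With its other model, the barrier, counted from the separated molecules, moves by 0.8 kcal/mol on the way from the gas phase into the SMD (solvation model based on density) continuum model of toluene, at B3LYP-D3(BJ)/def2-SVP, in electronic energy: the two values count as about the same.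

That leaves the place where the step leads, the minimum that holds the new ring. The step has a -21.0 kcal/mol reaction energy between the minima at the two ends of the path, in electronic energy at B3LYP-D3(BJ)/def2-SVP in the gas phase. The path also has a -22.5 kcal/mol reaction energy between the minima at the two ends of the path, in electronic energy at ωB97M-V/def2-TZVP//B3LYP-D3(BJ)/def2-SVP in the gas phase.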